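`COC(=O)[C:1](C#N)=[N+:7]=[N-:9].CS[CH:6]=[CH2:4]`

An ester group and a cyano group sit on C1, the carbon of the diazo unit in `COC(=O)[C:1](C#N)=[N+:7]=[N-:9]`. That carbon carries no hydrogen. Beside it stands N7, with the formal positive charge, and at the end of the chain stands N9, with the formal negative charge. The other molecule, `CS[CH:6]=[CH2:4]`, is an alkene: C6 carries one hydrogen and a methylthio group, joined through sulfur, and C4 carries two hydrogens. The whole step is drawn as `COC(=O)[C:1](C#N)=[N+:7]=[N-:9].CS[CH:6]=[CH2:4]>>COC(=O)[C@@:1]1(C#N)[N:7]=[N:9][C@@H:6](SC)[CH2:4]1`. The step drawn here, read from left to right, is a 1,3-dipolar cycloaddition of a diazo compound to an alkene.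

Which atoms of the two molecules meet? The diazo unit offers a chain of three atoms, C1, N7 and N9, and the alkene offers two, C4 and C6. Two bonds form. C1-C4 joins the diazo carbon to the methylene end of the alkene. N9-C6 joins the terminal nitrogen to the carbon that bears sulfur.

What becomes of the bonds already present? C1-N7 drops to a single bond, and C4-C6 drops to a single bond. N7-N9 is drawn as a double bond on both sides of the arrow. In the product, neither N7 nor N9 carries a formal charge.

What is new in the product? The two new bonds close a ring of five atoms: C1, N7, N9, C6 and C4. C1 now bears the ester group, the cyano group, N7 and C4. C6 bears the methylthio group, a hydrogen, N9 and C4. Both C1 and C6 are drawn as stereocentres.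

Geometries from B3LYP-D3(BJ)/def2-SVP; on them electronic energies in the gas phase, barriers from the separated molecules. Between B3LYP/def2-SVP and B3LYP-D3(BJ)/def2-SVP this step's barrier moves by -9.3 kcal/mol: from 26.1 kcal/mol to 16.8 kcal/mol. Over 633 steps of the class, computed alike, that change has a median of -8.4 kcal/mol; its middle eight tenths run from -10.2 kcal/mol to -6.8 kcal/mol: this step lies inside that span. Add the class's median to a barrier at B3LYP/def2-SVP: in eight of ten or more of these steps the sum lay within 1.8 kcal/mol of the barrier at B3LYP-D3(BJ)/def2-SVP; on a next step of the class allow for as much. This step's own sum, 17.7 kcal/mol, misses its barrier at B3LYP-D3(BJ)/def2-SVP by 0.9 kcal/mol: within the allowance.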